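`[C:5]([N:1]([CH2:4]CCC)[CH2:3]c1ccc(F)cc1)(=[O:6])[c:7]1c(ccc[n:2]1)O`

Begin with the rings: a pyridine ring and a benzene ring, with no bond between them. The pyridine ring holds C7, which sits beside N2 and carries the carbonyl carbon C5, and a hydroxy group stands on the ring carbon at the other flank of C7. The benzene ring bears a fluorine opposite its methylene C3, and C3 ties that ring to the amide nitrogen N1. A butyl chain reaches N1 through C4, and C5 joins N1, O6 and C7. Here is the whole molecule, and the start and the end share this drawing: `[C:5]([N:1]([CH2:4]CCC)[CH2:3]c1ccc(F)cc1)(=[O:6])[c:7]1c(ccc[n:2]1)O`.

What moves here? The motion is a turn about the bond from carbon to nitrogen of a tertiary amide. The axis is C5-N1, with O6 and C7 on its carbon end, and C3 and C4 on its nitrogen end. The source of both energies and geometries is a neural network potential, OrbMol v2. Now you have questions that the drawing leaves open. Which chain faces O6 at each end of the motion? C4 and C3 trade places: C4 is on the side of O6 in the first minimum, C3 in the second minimum. In the first minimum the torsion O6-C5-N1-C4 is about 5°, at the transition state 66°, in the second minimum about -160°. The torsion O6-C5-N1-C3 reads -60° in the transition structure, against about -155° in the first minimum and about 10° in the second minimum. And halfway? At the saddle point C4 and C3 straddle the carbonyl plane and lean toward O6. What happens to the axis itself? C5-N1 reads 1.42 Å at the saddle point, against 1.35 Å in the first minimum and 1.35 Å in the second minimum. What does N1 do on the way? The total of the bond angles around N1 moves from 357° through about 335° in the transition state to 360°. Does the butyl chain stay still? A turn about C4-N1 comes with the motion. What about the carbonyl? In the first minimum C5-O6 is 1.24 Å, at the transition state 1.22 Å, in the second minimum 1.24 Å. And the link to the pyridine ring? C5-C7 goes from 1.50 Å through 1.48 Å at the saddle to 1.50 Å. Does that ring hold its pose against the carbonyl? The departure from flat about C5-C7 goes from about 25° through about 5° at the saddle point to about 25°.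

Now turn to the energies, and first to where they come from. OrbMol v2 mimics ωB97M-V in def2-TZVPD. Next, learn how to read them. Gas-phase electronic energy is meant, counted from the first minimum, save where noted. The climb costs a 14.9 kcal/mol barrier in electronic energy, and the same climb carries a barrier of 13.9 kcal/mol in free energy (298 K, one atmosphere, Grimme's treatment of low modes). One starting conformer underlies the barrier. How does the end compare with the start? End minus start comes to 0.2 kcal/mol in electronic energy, and the two count as level. Did the calculation take both routes past the top? Only one of the two paths over the top was followed. And what does the end look like against the start once you count free energy? In free energy at 298 K, the end minus the start is 0.3 kcal/mol.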